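In `c1ccc(S[C:1]([CH:3]=[CH2:4])=[CH2:9])cc1` a phenylthio group sits on C1, which also bears the methylene end C9 and is joined to C3, and C3 carries the methylene end C4. In `N#C[C:2]#[CH:5]` a cyano group sits on C2, and C5 at the other end of the triple bond carries hydrogen. The step as drawn is `c1ccc(S[C:1]([CH:3]=[CH2:4])=[CH2:9])cc1.N#C[C:2]#[CH:5]>>N#C[C:2]1=[CH:5][CH2:9][C:1](Sc2ccccc2)=[CH:3][CH2:4]1`. The step drawn here, read from left to right, is a Diels-Alder reaction with an alkyne as the dienophile. The new bonds are C4-C2 and C9-C5, and they close a ring of six atoms. In the product C3-C1 rises to a double bond, C4-C3 and C1-C9 each drop to a single bond, and C2-C5 is drawn as a double bond.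

The forecaster reasoned that the sulfur on C1 would raise the occupied frontier orbital of the diene and that the cyano group on C2 would lower the vacant orbital of the alkyne. The forecaster judged that this pairing would lower the barrier and that the orientation as drawn would carry no penalty. Some cost should still arise from bending the linear alkyne carbons and from bringing the diene into the conformation it needs. For the reaction energy, the forecaster reasoned that two pi bonds would be traded for two new sigma bonds. The forecaster expected an alkyne to release more than an alkene, since the product would keep a double bond conjugated with the cyano group.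

For all that comes next, unless something else is named, barriers are counted from the separated molecules and given in electronic energy, in the gas phase, at ωB97M-V/def2-TZVP//B3LYP-D3(BJ)/def2-SVP. At the transition state the reacting atoms form a ring of six atoms. The calculation places this saddle point at a barrier of 18.0 kcal/mol at ωB97M-V/def2-TZVP//B3LYP-D3(BJ)/def2-SVP in the gas phase, in electronic energy, above the separated molecules. On the height of this climb, the blind forecast of 15.0 kcal/mol for the barrier in electronic energy above the separated molecules at ωB97M-V/def2-TZVP//B3LYP-D3(BJ)/def2-SVP in the gas phase lies 3.0 kcal/mol under the calculated value.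

Level after level on the same structures (the saddle point and the minima on both sides, from B3LYP-D3(BJ)/def2-SVP), the barrier in electronic energy above the separated molecules in the gas phase reads 10.3 kcal/mol at B3LYP-D3(BJ)/def2-SVP, 8.7 kcal/mol at PBE0-D3(BJ)/def2-SVP, 17.1 kcal/mol at ωB97X-D/def2-TZVP and 18.0 kcal/mol at ωB97M-V/def2-TZVP. From B3LYP-D3(BJ)/def2-SVP to PBE0-D3(BJ)/def2-SVP//B3LYP-D3(BJ)/def2-SVP the barrier, counted from the separated molecules, falls by 1.6 kcal/mol; both barriers are in electronic energy in the gas phase. In the other direction, from B3LYP-D3(BJ)/def2-SVP to ωB97X-D/def2-TZVP//B3LYP-D3(BJ)/def2-SVP the barrier, counted from the separated molecules, rises by 6.8 kcal/mol; both barriers are in electronic energy in the gas phase.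

The step ends at `N#CC1=CCC(Sc2ccccc2)=CC1`. Its path has a -68.0 kcal/mol reaction energy at ωB97M-V/def2-TZVP//B3LYP-D3(BJ)/def2-SVP in the gas phase, in electronic energy, between the minima at the two ends of the path. The same path carries a -67.1 kcal/mol reaction energy at B3LYP-D3(BJ)/def2-SVP in the gas phase, in electronic energy, between the minima at the two ends of the path. The two sides show a -70.0 kcal/mol reaction energy at ωB97M-V/def2-TZVP//B3LYP-D3(BJ)/def2-SVP in the gas phase, in electronic energy, between the separate, relaxed molecules of the two sides. The blind forecast of -47.0 kcal/mol for the reaction energy in electronic energy between the separate, relaxed molecules of the two sides at ωB97M-V/def2-TZVP//B3LYP-D3(BJ)/def2-SVP in the gas phase lies 23.0 kcal/mol over the calculated value.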